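What changes at the named atoms of this step, and how high is its barrier? In the drawing, `c1cc([C:10]2=[CH:7][CH2:4][CH2:1][CH:13]=[CH:3]2)ccn1.Cl[C:2]#[CH:11]>>c1cc(-[c:10]2[cH:3][cH:13][cH:1][cH:4][cH:7]2)ccn1.Cl[CH:2]=[CH2:11]`, a pyridine ring sits on C10 of a six-membered carbon ring, bound through the pyridine carbon opposite its nitrogen, and chlorine sits on C2 of the alkyne. As drawn, from left to right, this step is a transfer of two hydrogens from a cyclohexadiene to an alkyne, drawn as one step.

The cyclohexadiene is `[CH:13]1=[CH:3][C:10](c2ccncc2)=[CH:7][CH2:4][CH2:1]1`. Its ring holds two double bonds, C10-C7 and C13-C3, joined through C3-C10. C7 links C10 to the methylene carbon C4, and C13 links C3 to the methylene carbon C1. C4 and C1 are bonded to each other, and H4 and H1 are the hydrogens that react, one from each of these carbons. The alkyne is `[CH:11]#[C:2]Cl`: C2 bears chlorine, and its triple-bond partner C11 bears one hydrogen.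

H4-C4 breaks and H4-C11 forms. C1-H1 breaks and H1-C2 forms. The alkyne bond C11-C2 drops to a double bond. In the ring, C4-C1, C4-C7, C1-C13 and C3-C10 gain double-bond character, and C10-C7 and C13-C3 lose theirs. The product `[cH:1]1[cH:13][cH:3][c:10](-c2ccncc2)[cH:7][cH:4]1` has a new benzene ring in which C4 and C1 each bear one hydrogen. The product `[CH2:11]=[CH:2]Cl` has chlorine and the former H1 on C2, and H4 and a second hydrogen on C11.

Measured from the separated molecules, the two barriers share one level, B3LYP-D3(BJ)/def2-SVP, which also gave geometries and harmonic frequencies; each gas counts as ideal, 1 atm, 298.15 K; in this class two molecules meet at the saddle point. The Gibbs free energy of activation is the electronic barrier plus the changes in zero-point energy and thermal enthalpy, plus the entropy term, which is minus the temperature times the change in entropy. On this step a correction of +7.7 kcal/mol links the electronic barrier, 21.7 kcal/mol, to the barrier in free energy, 29.4 kcal/mol. By itself the entropy term is +11.1 kcal/mol: two molecules that moved freely are one unit at the saddle point, and that motion is now vibration. Four in five of 46 counted steps of the class show a correction from +7.1 kcal/mol to +9.1 kcal/mol, median +7.6 kcal/mol; this step's correction lies inside that range. An estimate for a further step of the class: its electronic barrier and 7.6 kcal/mol on top, give or take 1.5 kcal/mol; at least four counted steps in five bear that out. Checked on this step itself: 29.3 kcal/mol from the rule, 29.4 kcal/mol from the calculation, a distance of 0.1 kcal/mol, inside the margin. This step's electronic barrier is better taken from ωB97M-V/def2-TZVP, which on the same geometries gives 32.6 kcal/mol.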